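As drawn, `N#C/[CH:5]=[CH:6]\[CH2:3][O:8][CH:4]=[CH2:7]` is an allyl vinyl ether. The oxygen O8 is bonded on one side to the vinyl carbon C4, which carries the terminal methylene C7, and on the other side to the methylene C3. C3 is attached to the alkene carbon C6, and C6 is doubly bonded to C5, the carbon that bears the cyano group. In the product `N#C[C@@H:5]([CH2:7][CH:4]=[O:8])[CH:6]=[CH2:3]` the same C5 is a stereocentre attached to C7, and O8 has become the oxygen of an aldehyde. Reading one structure against the other, C7-C5 forms and O8-C3 breaks. C4-O8 rises to a double bond, as does C3-C6. C7-C4 drops to a single bond, and the same holds for C6-C5. The six reacting atoms make up a ring at the transition state, and the arrangement treated here is the boat.

A forecast made from the structures alone supplies the expectations. The forecaster reasoned that the boat would cost extra energy through eclipsing and poorer orbital alignment across the ring. It reasoned that the cyano group on C5 could delocalize the radical or anionic character building on that carbon, which should take something off the barrier. The forecaster argued that the developing carbonyl would stabilize the cleavage at oxygen and that the cyano group would stabilize a partly unbonded C5, so the breaking bond should change before the forming one. It nevertheless expected a single event with no intermediate. The transition state should, to the forecaster, lie midway along the path.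

Two conventions are needed to follow the path: what follows is electronic energy at B3LYP-D3(BJ)/def2-SVP in the gas phase wherever nothing else is named, with each barrier counted from the minimum at the reactant end of the path, and bond orders are Wiberg bond orders in the IAO basis.

At the reactant end the quantities of interest are the distance across the ring between C7 and C5 and the state of the ether bond at C3: at 2% of the stretch of the path in which the bonds change the electronic energy at B3LYP-D3(BJ)/def2-SVP in the gas phase is 17.5 kcal/mol above the minimum at the reactant end of the path, with C7-C5 at 2.81 Å (bond order 0.02), O8-C3 at 1.51 Å (0.86). The next matter is the top of the profile. There the calculation gives a barrier of 34.1 kcal/mol in electronic energy above the minimum at the reactant end of the path at B3LYP-D3(BJ)/def2-SVP in the gas phase. A single-point evaluation on the same geometry yields a barrier of 41.1 kcal/mol in electronic energy above the minimum at the reactant end of the path at ωB97M-V/def2-TZVP//B3LYP-D3(BJ)/def2-SVP in the gas phase. On the height of the climb, the blind forecast of 31.0 kcal/mol for the barrier in electronic energy above the minimum at the reactant end of the path at B3LYP-D3(BJ)/def2-SVP in the gas phase lies 3.1 kcal/mol under the calculated value.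

Where along the bond changes does this maximum fall? The transition state comes at 42% of the stretch of the path in which the bonds change. The blind forecast that the transition state would be central holds: judged by how far the bond changes have come, the transition state is central.

Do the two sigma bonds change together or one after the other? For the ether bond, O8-C3 is half changed at 33% of the stretch of the path in which the bonds change, whereas C7-C5 is half changed at 59% of that stretch. As to the sequence, the blind forecast that O8-C3 would change before C7-C5 along the path holds: along the path O8-C3 changes before C7-C5.

What remains is the product end, where the new carbon-carbon contact and the separation of O8 from C3 are the things to inspect: at 100% of the stretch of the path in which the bonds change the electronic energy at B3LYP-D3(BJ)/def2-SVP in the gas phase is 5.5 kcal/mol above the minimum at the reactant end of the path, with C7-C5 at 1.69 Å (bond order 0.89), O8-C3 at 2.50 Å (0.02). Concerning the number of stages, the blind forecast that the path would run in one stage holds: the path runs in one stage.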